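We start with what sits around the reacting atoms. On the left of the board is the aldehyde `[O:9]=[CH:1]Cc1ccc(Br)cc1`: its carbonyl carbon C1 bears a hydrogen and a methylene group, and that methylene carries a benzene ring with bromine para to it. Beside it we draw the diene `[CH2:2]=[CH:8]/[CH:5]=[CH:6]/[N+](=O)[O-]`, with the nitro group on the terminal carbon C6 and only hydrogens on the terminal carbon C2. Written out as a reaction, that pair gives `O=[N+]([O-])/[CH:6]=[CH:5]/[CH:8]=[CH2:2].Brc1ccc(C[CH:1]=[O:9])cc1>>O=[N+]([O-])[C@H:6]1[CH:5]=[CH:8][CH2:2][O:9][C@H:1]1Cc1ccc(Br)cc1`.

Two bonds form, C6-C1 and C2-O9, and the reacting atoms C6, C5, C8, C2, O9 and C1 make a ring of six atoms at the transition state. Going from the drawn diene and aldehyde to the drawn product, C5-C8 rises to a double bond, C6-C5 drops to a single bond, C8-C2 drops to a single bond, and C1-O9 drops to a single bond.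

Across the four members the aldehyde stays the same and one position varies: the group on C6, an atom of the forming C6-C1 bond. Next to the nitro member we set the methyl member's diene `[CH2:2]=[CH:8]/[CH:5]=[CH:6]/C`, the bromo member's diene `[CH2:2]=[CH:8]/[CH:5]=[CH:6]/Br` and the trifluoromethyl member's diene `[CH2:2]=[CH:8]/[CH:5]=[CH:6]/C(F)(F)F`. As drawn, the methyl and trifluoromethyl groups reach C6 through carbon, the nitro group reaches it through a formally positive nitrogen, and the bromo member has bromine bonded there directly.

What do the structures alone lead one to think? The forecaster reasoned that C6 must act as the nucleophile toward the carbonyl carbon C1. The forecaster argued that a group on C6 would be felt at the point of greatest charge development. The forecaster expected that the methyl group would keep electron density on C6 and would give the lowest barrier. Bromine should withdraw inductively and partly compensate by lone-pair donation, and that would put the bromo member next. The trifluoromethyl group should drain density from C6 with no conjugative donation, and it should come third. The nitro group should lower the diene's occupied orbital the most, and it should give the highest barrier of the four.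

Now we need energies on the board. Unless something else is named, an energy here is an electronic energy at ωB97M-V/def2-TZVP on geometries from B3LYP-D3(BJ)/def2-SVP in the gas phase and a barrier is counted from the separated molecules. We turn to the barriers. The blind forecast that the barriers would rise in the order the methyl member, the bromo member, the trifluoromethyl member and the nitro member does not hold: in rising order of the barrier in electronic energy above the separated molecules at ωB97M-V/def2-TZVP//B3LYP-D3(BJ)/def2-SVP in the gas phase: the nitro member, 20.2 kcal/mol; the trifluoromethyl member, 22.2 kcal/mol, and the bromo member, 22.6 kcal/mol, about the same; the methyl member, 24.3 kcal/mol. The spread we write beside them is a range of 4.1 kcal/mol between the lowest and the highest value of the barrier in electronic energy above the separated molecules at ωB97M-V/def2-TZVP//B3LYP-D3(BJ)/def2-SVP in the gas phase in the series.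

What else can we compare from member to member? We begin with the reaction energy. In rising order of the reaction energy in electronic energy between the separate, relaxed molecules of the two sides at ωB97M-V/def2-TZVP//B3LYP-D3(BJ)/def2-SVP in the gas phase: the bromo member, -30.8 kcal/mol; the nitro member, -27.9 kcal/mol, and the trifluoromethyl member, -27.0 kcal/mol, and the methyl member, -26.9 kcal/mol, about the same.

Next comes the saddle point itself, and we fix one definition for it: by bond order is meant the Wiberg bond order in the IAO basis, at B3LYP-D3(BJ)/def2-SVP. The transition state is central in all four members. Take the nitro member: C6-C1 stands at 44% of its change in bond order at the transition state of the nitro member, and C2-O9 stands at 42% of its change in bond order. Turning to the methyl member, C6-C1 stands at 49% of its change in bond order at the transition state of the methyl member, and C2-O9 stands at 38% of its change in bond order. The bromo member gets its own line: C6-C1 stands at 46% of its change in bond order at the transition state of the bromo member, and C2-O9 stands at 39% of its change in bond order. We close the column with the trifluoromethyl member, where C6-C1 stands at 47% of its change in bond order at the transition state of the trifluoromethyl member, and C2-O9 stands at 39% of its change in bond order.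

How evenly do the two new bonds change in each member? In rising order of the synchronicity at the transition state: the methyl member, 0.87, and the bromo member, 0.91, and the trifluoromethyl member, 0.91, about the same; the nitro member, 0.98.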